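Bonds to account for in `C[C:7](C)=[C:1]=O.C[C:8]1=[CH:6]C1>>C[C:7]1(C)[C:1](=O)[C@@H:6]2C[C@:8]12C`: C7-C8 and C1-C6 are new bonds on the product side, while C7-C1 and C6-C8 each drop to a single bond. As drawn, from left to right, this step is a [2+2] cycloaddition of a ketene with an alkene to a cyclobutanone. The left-hand molecule is dimethylketene, `C[C:7](C)=[C:1]=O`, and its partner is methylcyclopropene, `C[C:8]1=[CH:6]C1`, a three-membered carbon ring with one double bond in it. In the ketene, C7 carries two methyl groups, and C1 is the central carbon, double-bonded to C7 and to the oxygen. In the ring partner, C8 carries a methyl group, C6 carries one hydrogen, and a methylene group links the two. The product, `C[C:7]1(C)[C:1](=O)[C@@H:6]2C[C@@:8]21C`, is one molecule with two fused rings, a four-membered ketone ring and a three-membered ring. The ketone ring runs C7, C1, C6, C8 and back to C7. C6-C8 is the bond the two rings share, and both C6 and C8 are drawn as stereocentres. The energies are electronic, in the gas phase; by reaction energy is meant the difference between the separate, relaxed molecules of the two sides; the two levels differ in how the energy is computed, not in the structures: the geometries are those of B3LYP-D3(BJ)/def2-SVP. The reaction energy of this step is -51.4 kcal/mol at M06-2X/def2-TZVP, -55.3 kcal/mol at ωB97M-V/def2-TZVP, a shift of -3.9 kcal/mol. Over 85 counted steps of this class, the same change of level shifts the reaction energy by -2.9 kcal/mol in the median, by -3.6 kcal/mol to -2.5 kcal/mol in eight of ten; this step, one of those counted, lies under that span. Given a further step of the class, its reaction energy at M06-2X/def2-TZVP less 2.9 kcal/mol stands for the one at ωB97M-V/def2-TZVP, allowing 0.7 kcal/mol, that span's farthest reach from its median; it is the shift's spread that the margin measures: how near either level comes to the true value is another matter. Applied to this step, the rule turns -51.4 kcal/mol into -54.3 kcal/mol (less 2.9 kcal/mol); at ωB97M-V/def2-TZVP the calculation gives -55.3 kcal/mol; the difference, 1.0 kcal/mol, is outside the margin.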